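Let me read the drawing. The step is `CC(C)(C)[C:3](/[CH:2]=[N:6]/C)=[N+:8]=[N-:9]>>CC(C)(C)[c:3]1[cH:2][n:6](C)[n:9][n:8]1`. The step drawn here, read from left to right, is a ring closure of an alpha-diazoimine to a 1,2,3-triazole.

I go through the left side atom by atom. C3 carries the tert-butyl group. That group stays on C3 on both sides of the arrow. C3 also carries the diazo unit, with N8 bonded to C3 and N9 at the open end. N8 has the formal plus charge and N9 the formal minus charge. The third neighbour of C3 is C2, which bears one hydrogen. C2 is double-bonded to N6 in the drawing. N6 carries the methyl group. That gives me a chain of five atoms: N9, N8, C3, C2, N6. Its two ends are N9 and N6.

Now the right side. The product is a five-membered ring with no formal charges. Its members are C3, C2, N6, N9 and N8, in that order around the ring. The methyl group stays on N6, and the tert-butyl group stays on C3.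

I compare the two drawings bond by bond. N6 and N9 are unconnected on the left and bonded on the right. N6-N9 forms. That is the one new bond, and it joins the two ends of the chain, so the ring closes. By bond order is meant the Wiberg bond order in the IAO basis. With the ring read in its Kekulé form, three further bonds stay in place and change in their drawn order: C2-C3, N6-C2 and C3-N8; N8-N9 is then double on both sides and changes only in its computed order. C2-C3 gains double-bond character. N6-C2 drops to a single bond.

That leaves my questions. Where along the path does the transition state lie? How high is the climb to it? Where does the product end stand against the reactant end? In how many stages does the path run?

I need a scale for the energies. Unless something else is named, an energy here is an electronic energy at B3LYP-D3(BJ)/def2-SVP in the gas phase, and a barrier is counted from the minimum at the reactant end of the path.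

Now I walk along the path. My eye stays on the gap between N6 and N9, the pair that has to join. In the calculation, 1% into the stretch of the path in which the bonds change, the electronic energy at B3LYP-D3(BJ)/def2-SVP in the gas phase stands at 5.5 kcal/mol above the minimum at the reactant end of the path; N6-N9 is 2.62 Å long (bond order 0.14).

Next I want the top of the climb. Where is it? The transition state lies at 31% of the stretch of the path in which the bonds change. Judged by how far the bond changes have come, the transition state is early.

Now the height of that top. The calculation gives a barrier of 7.4 kcal/mol in electronic energy above the minimum at the reactant end of the path at B3LYP-D3(BJ)/def2-SVP in the gas phase. Right beside it stands a barrier of 9.3 kcal/mol in electronic energy above the minimum at the reactant end of the path at ωB97M-V/def2-TZVP//B3LYP-D3(BJ)/def2-SVP in the gas phase.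

Back to N6 and N9, this time at the transition state. 31% into the stretch of the path in which the bonds change, the electronic energy at B3LYP-D3(BJ)/def2-SVP in the gas phase stands at 7.4 kcal/mol above the minimum at the reactant end of the path; N6-N9 is 2.27 Å long (bond order 0.32). The point at 31% of that stretch is not the path's end: its energy stands 33.2 kcal/mol above the minimum at the product end of the path. The step has a reaction energy in electronic energy between the minima at the two ends of the path at B3LYP-D3(BJ)/def2-SVP in the gas phase that comes to -25.8 kcal/mol.

Where along the stretch does the new bond get halfway? N6-N9 is half changed at 62% of the stretch of the path in which the bonds change.

And how many stages does the path have? The path runs in one stage.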